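`N#C[C:8]#[N+:4][O-:1].CC(C)/[CH:5]=[CH:2]/[N+](=O)[O-]`

Two bonds have to be made here: C8-C5 forms and O1-C2 forms. None has to be broken outright. The partners are `N#C[C:8]#[N+:4][O-:1]` and `CC(C)/[CH:5]=[CH:2]/[N+](=O)[O-]`, and the product is `CC(C)[C@H:5]1[C:8](C#N)=[N:4][O:1][C@@H:2]1[N+](=O)[O-]`. C8 carries a cyano group and is joined to N4, which is joined to O1. C5 carries the isopropyl group, C2 the nitro group. As drawn, C8-N4 drops to a double bond and C5-C2 drops to a single bond. The reacting atoms form a ring of five at the transition state, and the product keeps these atoms as a ring.

How high is the saddle point? Before any number can be trusted, what has to be known is what it counts and from where. The convention is this: barriers are counted from the separated molecules; unless something else is named they are given in electronic energy, in the gas phase, at ωB97M-V/def2-TZVP//B3LYP-D3(BJ)/def2-SVP. With that settled, the calculation finds a barrier in electronic energy above the separated molecules at ωB97M-V/def2-TZVP//B3LYP-D3(BJ)/def2-SVP in the gas phase that comes to 13.4 kcal/mol.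

Is that the only number this saddle point can carry? What does the zero-point energy do to it? As computed, going from electronic energy to electronic energy with zero-point energy at B3LYP-D3(BJ)/def2-SVP in the gas phase moves the barrier, counted from the separated molecules, by 0.2 kcal/mol, which counts as about the same. The next kind of energy is the enthalpy, where the same step has a barrier in enthalpy above the separated molecules at ωB97M-V/def2-TZVP//B3LYP-D3(BJ)/def2-SVP in the gas phase that comes to 13.1 kcal/mol. And the free energy? The harmonic treatment yields a barrier in free energy (harmonic, 1 atm) above the separated molecules at ωB97M-V/def2-TZVP//B3LYP-D3(BJ)/def2-SVP in the gas phase that comes to 25.0 kcal/mol. Seen as a shift, going from electronic energy to free energy (harmonic, 1 atm) at B3LYP-D3(BJ)/def2-SVP in the gas phase raises the barrier, counted from the separated molecules, by 11.5 kcal/mol.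

How are the soft vibrations handled? In the treatment after Grimme, the entropy of each vibration is placed between that of a harmonic oscillator and that of a free rotor, the softer the vibration the closer to the rotor, while zero-point energy and enthalpy stay harmonic. Treated this way, the step shows a barrier in free energy (low modes after Grimme, 1 atm) above the separated molecules at ωB97M-V/def2-TZVP//B3LYP-D3(BJ)/def2-SVP in the gas phase that comes to 25.7 kcal/mol. Which standard state is meant also has to be asked. With the other one the result is a barrier in free energy (low modes after Grimme, 1 M) above the separated molecules at ωB97M-V/def2-TZVP//B3LYP-D3(BJ)/def2-SVP in the gas phase that comes to 23.8 kcal/mol.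

One question is left: what do other levels give on the same geometries? Side by side, on the geometries optimised at B3LYP-D3(BJ)/def2-SVP, the saddle point's and those of the minima on both sides, the barrier in electronic energy above the separated molecules in the gas phase comes to 10.1 kcal/mol at B3LYP-D3(BJ)/def2-SVP, 13.0 kcal/mol at M06-2X/6-31G(d), 17.0 kcal/mol at M06-2X/def2-TZVP, 14.4 kcal/mol at ωB97X-D/6-311+G(d,p) and 13.4 kcal/mol at ωB97M-V/def2-TZVP. Each can also be held against the level of the geometry itself. For one of them, set against B3LYP-D3(BJ)/def2-SVP, M06-2X/6-31G(d)//B3LYP-D3(BJ)/def2-SVP raises the barrier, counted from the separated molecules, by 2.9 kcal/mol, both in electronic energy in the gas phase. With the same functional in the other basis, set against B3LYP-D3(BJ)/def2-SVP, M06-2X/def2-TZVP//B3LYP-D3(BJ)/def2-SVP raises the barrier, counted from the separated molecules, by 6.9 kcal/mol, both in electronic energy in the gas phase. And for the remaining one, set against B3LYP-D3(BJ)/def2-SVP, ωB97X-D/6-311+G(d,p)//B3LYP-D3(BJ)/def2-SVP raises the barrier, counted from the separated molecules, by 4.3 kcal/mol, both in electronic energy in the gas phase.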